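`C[N@@+:5](CC#N)([CH2:4][C:3]#[CH:9])[O-:6]>>C[N:5](CC#N)[O:6][CH:9]=[C:3]=[CH2:4]`

`C[N@@+:5](c1ccccc1)([CH2:4][C:3]#[CH:9])[O-:6]>>C[N:5](c1ccccc1)[O:6][CH:9]=[C:3]=[CH2:4]`

The pair shown is made of two reactions of a single class: each time, from left to right as drawn, a [2,3] shift of propargylamine N-oxides to O-allenyl hydroxylamines.

Both reactions share one reacting core. On the left-hand side of each stands a nitrogen, N5, with four substituents and a formal positive charge. It bears a methyl group, the oxygen O6 with a formal negative charge, and a propargyl chain: the methylene carbon C4 is bonded to N5, and C3 and the terminal carbon C9 are joined by a triple bond. On the right-hand side of each, N5 is uncharged and has three substituents, O6 is bonded to both N5 and C9, and C9, C3 and C4 form an allene that ends in the methylene carbon C4. The right-hand side has a new single bond, C9-O6, and C4-N5 is gone. C3-C4 rises to a double bond, and C9-C3, a triple bond on the left, is a double bond on the right. The one group that is changed is the remaining substituent on N5: a cyanomethyl group in the cyanomethyl member, a phenyl group in the phenyl member. On the left-hand side it sits on N5, one of the atoms whose bonds change. On the right-hand side it sits on N5, next to O6.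

A difference of 1.0 kcal/mol or less is too close to call; above that, the lower reaction energy is the more negative or less positive one; the four reaction energies are electronic energies, computed at B3LYP-D3(BJ)/def2-SVP; for both members the reaction energy is taken between the reactant and the product, each at its lowest located minimum, right-hand side less left-hand side; the structures of reactants and products were optimised once, in the gas phase, and both media use them. In the gas phase, -23.4 kcal/mol is computed as the reaction energy of the cyanomethyl member, -25.5 kcal/mol as that of the phenyl member; the difference comes to 2.1 kcal/mol, and the lower value belongs to the phenyl member. For the reaction energy in a conductor-like polarizable continuum model of toluene the calculation returns -20.1 kcal/mol for the cyanomethyl member and -22.3 kcal/mol for the phenyl member; the two differ by 2.2 kcal/mol, with the phenyl member the lower. On paper, the phenyl member's reaction forwards and the cyanomethyl member's backwards add up to an exchange, whose energy is the phenyl member's reaction energy less the cyanomethyl member's. Between the gas phase and the conductor-like model of toluene the shifts in reaction energy are +3.3 kcal/mol for the cyanomethyl member, +3.2 kcal/mol for the phenyl member; the difference was -2.1 kcal/mol and becomes -2.2 kcal/mol: a change of 0.1 kcal/mol. For this class the count runs over 46 pairs, which draw on 36 reactions: the median shift of a reaction energy is 3.6 kcal/mol in size, the median change of a difference 0.2 kcal/mol; eight in ten differences change by 0.5 kcal/mol or less; for the 25 pairs that can be ranked in the gas phase, the ranking in the conductor-like model of toluene is the same in 23, reversed in none and too close to call in 2; the pairs counted for the class include this pair. On a further pair from this class, the difference in the conductor-like model of toluene can be put equal to the one in the gas phase, a rule that is off by 0.5 kcal/mol or less eight times out of ten; the ranking is kept in 23 of 25 ranked pairs; one reaction energy alone shifts by 3.6 kcal/mol in the median, at least double the 0.2 kcal/mol of a difference; agreement between the two settings is counted; the accuracy of the continuum model is a separate matter. Carried over unchanged, this pair's difference would be off by 0.1 kcal/mol, within the 0.5 kcal/mol allowed; in the gas phase as in the conductor-like model of toluene, the lower reaction energy belongs to the phenyl member.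

How often such an estimate holds was counted on some computed cases of the class; for further cases it may hold less often.

The gas-phase reaction energies are better taken from ωB97M-V/def2-TZVP, which on the same geometries gives -18.2 kcal/mol for the cyanomethyl member and -18.3 kcal/mol for the phenyl member. By those values the two reaction energies are too close to rank. In toluene, by the same solvent shifts as above, they become -14.9 kcal/mol for the cyanomethyl member and -15.1 kcal/mol for the phenyl member, so there the two reaction energies are too close to rank.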